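`C[C:3]1=[C:5](c2ncco2)[CH2:1][C:7](=[O:4])[CH2:6]1>>C[C:3]([C:5](c1ncco1)=[CH2:1])=[CH2:6].[C-:7]#[O+:4]`

`C[C:3]1=[C:5](CC#N)[CH2:1][C:7](=[O:4])[CH2:6]1>>C[C:3]([C:5](CC#N)=[CH2:1])=[CH2:6].[C-:7]#[O+:4]`

One class holds both reactions shown: taken from left to right as drawn, either one is a cheletropic loss of carbon monoxide from a cyclic ketone to a diene.

Same skeleton on the left in both: a five-membered cyclic ketone with one double bond in the ring. Ring atoms in sequence: C3, which carries a methyl group, then C5, C1, C7 and C6, with the ring double bond between C3 and C5 and O4 on the carbonyl carbon C7. C1 and C6 are the methylene carbons on either side of C7. On the right, two molecules in each reaction: an open-chain diene and carbon monoxide. The bond changes are the same for both members. C1-C7 breaks and C6-C7 breaks, which releases C7 and O4 as carbon monoxide, drawn with a formal minus charge on C7 and a formal plus charge on O4. C7-O4 rises to a triple bond. C1-C5 rises to a double bond, C3-C6 rises to a double bond, and C5-C3 drops to a single bond, so C1 and C6 are the methylene ends of the diene.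

The one change of group is on C5: an oxazole ring in the oxazol-2-yl member, joined through the ring carbon between nitrogen and oxygen, and a cyanomethyl group in the cyanomethyl member, joined through its methylene carbon. On both sides the group sits directly on C5, an atom whose bonds change: a ring carbon on the left, an inner carbon of the diene on the right.

One definition serves both members: right-hand side less left-hand side, taken between the separate, relaxed molecules of the two sides; the four numbers rest on the structures optimised in the gas phase; lower means further towards the negative; at 1.0 kcal/mol or less apart, two reaction energies are too close to call; the reaction energies compared are electronic ones, from the single level B3LYP-D3(BJ)/def2-SVP.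

For the reaction energy in the gas phase the calculation returns 35.8 kcal/mol for the oxazol-2-yl member and 30.8 kcal/mol for the cyanomethyl member; the cyanomethyl member's reaction energy is the lower of the two, by 5.0 kcal/mol.

The oxazol-2-yl member's reaction energy in a conductor-like polarizable continuum model of toluene amounts to 37.2 kcal/mol, the cyanomethyl member's to 32.5 kcal/mol: the cyanomethyl member is lower in reaction energy by 4.7 kcal/mol.

The cyanomethyl member's reaction energy less the oxazol-2-yl member's equals the energy of an exchange on paper, in which the cyanomethyl member's reaction runs forwards and the oxazol-2-yl member's backwards.

As the medium changes, the oxazol-2-yl member's reaction energy shifts by +1.4 kcal/mol, the cyanomethyl member's by +1.7 kcal/mol; the difference between the two changes by 0.3 kcal/mol, from -5.0 kcal/mol to -4.7 kcal/mol.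

In this class, where 320 pairs of 264 reactions are counted, one reaction energy shifts by 1.3 kcal/mol and a pair's difference by 0.2 kcal/mol (median sizes); in eight pairs out of ten the difference changes by 0.4 kcal/mol at most; ranking is possible in the gas phase for 192 pairs: in the conductor-like model of toluene the ranking comes out the same in 178, opposite in none, too close to call in 14; that count includes this pair.

For one more pair from the class, the difference in the gas phase serves as the estimate in the conductor-like model of toluene, to within 0.4 kcal/mol eight times out of ten; the ranking is kept in 178 of 192 ranked pairs; one reaction energy alone shifts by 1.3 kcal/mol in the median, at least double the 0.2 kcal/mol of a difference; whether the continuum model is right in itself, these counts do not say.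

Held against that rule, this pair's difference changes by 0.3 kcal/mol, within the rule's 0.4 kcal/mol; the ranking is the same both times: the cyanomethyl member lies lower in the gas phase and in the conductor-like model of toluene.

How often such an estimate holds was counted on some computed cases of the class; for further cases it may hold less often.

The gas-phase reaction energies are better taken from ωB97M-V/def2-TZVP, which on the same geometries gives +29.1 kcal/mol for the oxazol-2-yl member and +25.2 kcal/mol for the cyanomethyl member.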